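`CC[S@@:1](=[O:5])[S:8][CH3:7]`

The sulfur S1 carries an ethyl group, the oxygen O5, drawn double, and a second sulfur, S8. S8 in turn carries the methyl carbon C7, and H7 is one of the three hydrogens on C7. O5 bears no hydrogen on the left of the arrow. Read along the chain, O5, S1, S8, C7 and H7 are joined in a row, with an oxygen at one end and a hydrogen at the other. The reaction as drawn is `CC[S@@:1](=[O:5])[S:8][CH3:7]>>CC[S:1][OH:5].[S:8]=[CH2:7]`. As drawn, from left to right, this step is a syn elimination of a thiosulfinate over five centres, giving a thiocarbonyl compound and a sulfenic acid.

The drawing names the bonds in play. H7-O5 forms, while H7-C7 breaks and S8-S1 breaks. S1-O5 drops to a single bond, and C7-S8 rises to a double bond. On the right of the arrow, S1 keeps the ethyl group and bears O5, which bears the former H7, and S8 and C7 stand as a separate molecule. The ethyl group takes part in none of these bonds. At the transition state the reacting atoms H7, O5, S1, S8 and C7 form a ring of five atoms.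

Now take the path from the reactant end. Energies are given in electronic energy at B3LYP-D3(BJ)/def2-SVP in the gas phase, unless something else is named, and a barrier is counted from the minimum at the reactant end of the path. By bond order is meant the Wiberg bond order in the IAO basis. The atoms to look at are H7, O5 and S8. 6% into the stretch of the path in which the bonds change, the electronic energy at B3LYP-D3(BJ)/def2-SVP in the gas phase stands at 2.7 kcal/mol above the minimum at the reactant end of the path; H7-O5 is 1.84 Å long (bond order 0.08), H7-C7 is 1.11 Å long (0.87), S8-S1 is 2.41 Å long (0.66).

How high is the pass that this ring of atoms has to cross? The calculation gives a barrier in electronic energy above the minimum at the reactant end of the path at B3LYP-D3(BJ)/def2-SVP in the gas phase that comes to 17.5 kcal/mol. Beside that figure stands a barrier in electronic energy above the minimum at the reactant end of the path at ωB97M-V/def2-TZVP//B3LYP-D3(BJ)/def2-SVP in the gas phase that comes to 27.9 kcal/mol.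

Where on the path does the transition state lie? The transition state comes at 53% of the stretch of the path in which the bonds change. The three forming and breaking bonds have made 59% of their change in bond order at the transition state, on average: by that measure (under 40% early, over 60% late) it is central; where it lies on the way, in per cent of the stretch, is another measure.

Do the two bonds to H7 change together, or one after the other? Along the path H7-C7 and H7-O5 change together, and H7-C7 and H7-O5 are about equally far along at the transition state. H7-O5 is half changed at 50% of the stretch of the path in which the bonds change, and H7-C7 is half changed at 50% of that stretch.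

And the link between the two sulfurs, S8 and S1? S8-S1 is half changed at 51% of that stretch. The path has a single stage.

Then look again at H7, O5 and S8. 97% into the stretch of the path in which the bonds change, the electronic energy at B3LYP-D3(BJ)/def2-SVP in the gas phase stands at 14.0 kcal/mol above the minimum at the reactant end of the path; H7-O5 is 1.00 Å long (bond order 0.77), H7-C7 is 1.90 Å long (0.10), S8-S1 is 2.80 Å long (0.21). For the whole step the calculation gives a 13.4 kcal/mol reaction energy in electronic energy between the minima at the two ends of the path at B3LYP-D3(BJ)/def2-SVP in the gas phase. The def2-SVP basis is too small for the bonds of oxidised sulfur. B3LYP-D3(BJ)/def2-SVP puts this step's reaction energy too low: on the same geometries ωB97M-V/def2-TZVP gives +22.7 kcal/mol.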